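In `C[C:2]1(C)[C:5](=O)[O:3][C@@H:9]1C1OCCO1>>C[C:2](C)=[CH:9]C1OCCO1.O=[C:5]=[O:3]`, the groups at the reacting atoms can be read straight off the drawing: two methyl groups sit on C2, and C9, bonded to C2, bears one hydrogen and a five-membered ring of three carbon atoms and two oxygen atoms, attached through the ring carbon that stands between the two oxygens. The step drawn here, read from left to right, is a loss of carbon dioxide from a beta-lactone ([2+2] cycloreversion to an alkene).

The reactant, `C[C:2]1(C)[C:5](=O)[O:3][C@@H:9]1C1OCCO1`, is built around a four-membered ring of C2, C5, O3 and C9, in that order around the ring. C5 is a carbonyl carbon: it carries a doubly bonded oxygen outside the ring, and its ring neighbours are C2 and O3. O3 is the ring oxygen and links C5 to C9. C2 bears no hydrogen; its four bonds go to the two methyl groups, C5 and C9. C9 is a stereocentre, drawn with one configuration. The five-membered ring stands outside the reacting atoms, and it is drawn alike on both sides of the arrow.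

Two bonds of the four-membered ring break, C2-C5 and C9-O3, and these two share no atom. The other two ring bonds stay in place and change in order: C2-C9 rises to a double bond, and O3-C5 rises to a double bond. One molecule gives two. In the alkene `C[C:2](C)=[CH:9]C1OCCO1`, the new double bond joins C2, with its two methyl groups, to C9, with its hydrogen and its five-membered ring, and C9 is no longer a stereocentre. In `O=[C:5]=[O:3]`, C5 stands between O3 and the oxygen of the carbonyl group, doubly bonded to each.

In this class one molecule passes through the saddle point; level, geometries and harmonic frequencies: B3LYP-D3(BJ)/def2-SVP, gas phase; both barriers count from the reactant at its lowest located minimum. The energy that vibrations keep at absolute zero, the zero-point energy, differs between starting point and saddle point: that difference is added. A correction of -2.7 kcal/mol leads from 38.9 kcal/mol in electronic energy to 36.2 kcal/mol with zero-point energy. In the 170 reactions counted for this class the median correction is -2.4 kcal/mol, four in five from -2.8 kcal/mol to -2.0 kcal/mol. A margin of 0.4 kcal/mol around the electronic barrier less 2.4 kcal/mol took in at least four in five of these reactions: keep it for a further reaction. What the median correction gives here, 36.5 kcal/mol, misses the computed 36.2 kcal/mol by 0.3 kcal/mol: inside the margin.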